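`Fc1cccc([N:7]=[N+:1]=[N-:9])c1.C[C:2]#[C:4]Br`

Question: how high is the barrier of the step below, and what margin belongs on a further reaction of its class?

At the reacting atoms the structures carry a meta-fluorophenyl ring on N7, a methyl group on C2 and a bromine atom on C4: `Fc1cccc([N:7]=[N+:1]=[N-:9])c1.C[C:2]#[C:4]Br>>C[c:2]1[n:7](-c2cccc(F)c2)[n:1][n:9][c:4]1Br`. The step drawn here, read from left to right, is a 1,3-dipolar cycloaddition of an azide to an alkyne.

The first molecule is an aryl azide. Its chain of three nitrogens runs N7, N1, N9: N7 is bonded to a carbon of the benzene ring, N1 stands in the middle with the formal positive charge, and N9 is the terminal atom with the formal negative charge. Each link of the chain is drawn as a double bond. On the benzene ring the fluorine stands meta to the azide group, and both ring carbons next to the one bearing N7 carry hydrogen. The second molecule is a bromoalkyne, in which C2 and C4 are joined by a triple bond. C2 carries the methyl group, C4 carries the bromine, and neither alkyne carbon carries hydrogen.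

Two bonds form, and each joins an end of the azide chain to an end of the alkyne. N7-C2 forms between the aryl-bearing nitrogen and the methyl-bearing carbon. N9-C4 forms between the terminal nitrogen and the bromine-bearing carbon. N1 takes no new partner and stays between N7 and N9. C2-C4, drawn as a triple bond in the alkyne, is drawn as a ring bond in the product, and N1-N7 and N1-N9, drawn as double bonds in the azide, are ring bonds there as well. No atom leaves either molecule. New in the product is a five-membered triazole ring of three nitrogens and two carbons, with no formal charge on any atom; the aryl ring, the methyl group and the bromine stand on three neighbouring ring atoms.

In this class two molecules meet at the saddle point; level, geometries and harmonic frequencies: B3LYP-D3(BJ)/def2-SVP; ideal gases, 298.15 K, 1 atm each; barriers count from the separated molecules. Added here are the changes in zero-point energy and thermal enthalpy and the entropy term, which is minus the temperature times the change in entropy. A correction of +12.0 kcal/mol leads from 16.2 kcal/mol in electronic energy to 28.2 kcal/mol in free energy. By itself the entropy term is +11.7 kcal/mol: two molecules that moved freely are one unit at the saddle point, and that motion is now vibration. Over 132 counted reactions of the class: a median of +12.4 kcal/mol, +11.5 kcal/mol to +14.1 kcal/mol for four in five; here it lies inside that range. For a further reaction of the class: its electronic barrier plus 12.4 kcal/mol, margin 1.7 kcal/mol: enough in at least four of five counted reactions. This reaction's own sum, 28.6 kcal/mol, misses the computed 28.2 kcal/mol by 0.4 kcal/mol: inside the margin.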